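`Fc1c(F)c(F)c([C:7]([CH:6]=[C:3]=[O:8])=[O:4])c(F)c1F.C1C[C:5](=[O:10])C1`

The single change sits on C7: a pentafluorophenyl group in `O=C=CC(=O)c1c(F)c(F)c(F)c(F)c1F`, a 3-nitrophenyl group in `O=C=CC(=O)c1cccc([N+](=O)[O-])c1`. Everything else is shared, down to the partner `O=C1CCC1`. In labelled form, the pentafluorophenyl member runs `Fc1c(F)c(F)c([C:7]([CH:6]=[C:3]=[O:8])=[O:4])c(F)c1F.C1C[C:5](=[O:10])C1>>Fc1c(F)c(F)c([C:7]2=[CH:6][C:3](=[O:8])[O:10][C:5]3(CCC3)[O:4]2)c(F)c1F`; the 3-nitrophenyl member carries the same labels on its reacting atoms.

What has to happen can be read off the drawing. O4-C5 forms and C3-O10 forms, and these two new bonds join the two molecules into a ring. Along the way, O4-C7 drops to a single bond, C7-C6 rises to a double bond, C6-C3 drops to a single bond and C5-O10 drops to a single bond. C7 makes no new bond to another atom. The varied group therefore stands next to a reacting end: O4, bonded to C7, takes one new bond, while C3, an end of the other new bond, lies two bonds from C7.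

Does a change at this position reach the barrier? And does it reach the forming bonds, O4-C5 close to the group and C3-O10 further off?

Take the barrier. Energies are given in electronic energy at ωB97M-V/def2-TZVP//B3LYP-D3(BJ)/def2-SVP in the gas phase, unless something else is named, and a barrier is counted from the separated molecules. In the calculation, going from the 3-nitrophenyl member to the pentafluorophenyl member lowers the barrier in electronic energy above the separated molecules at ωB97M-V/def2-TZVP//B3LYP-D3(BJ)/def2-SVP in the gas phase by 1.1 kcal/mol, from 2.4 kcal/mol to 1.3 kcal/mol.

Now the two transition states. By bond order is meant the Wiberg bond order in the IAO basis, at B3LYP-D3(BJ)/def2-SVP. The bond to ask about next is O4-C5, whose oxygen is bonded to C7. The two members are about the same in the O4-C5 distance, the mean share of their change in bond order that the two forming bonds have made and the synchronicity, all at the transition state.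

What about C3-O10, at the other end of the new ring? In the optimised structures, C3-O10 at the transition state of the 3-nitrophenyl member, 1.90 Å, is shorter than O4-C5, 2.27 Å, and C3-O10 at the transition state of the pentafluorophenyl member, 1.87 Å, is shorter than O4-C5, 2.26 Å.

Which of the two new bonds has come further in each member? At the transition state of the 3-nitrophenyl member, C3-O10 is further along than O4-C5. C3-O10 is further along than O4-C5 at the transition state of the pentafluorophenyl member.

And where on the path do these structures stand? The transition state is early in both members.

Where does the step end? For the finished ring, the reaction energy in electronic energy between the separate, relaxed molecules of the two sides at ωB97M-V/def2-TZVP//B3LYP-D3(BJ)/def2-SVP in the gas phase for the 3-nitrophenyl member, -29.0 kcal/mol, and that for the pentafluorophenyl member, -29.8 kcal/mol, are about the same.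

Back at the barrier, the barrier in electronic energy above the separated molecules at B3LYP-D3(BJ)/def2-SVP in the gas phase for the 3-nitrophenyl member, -2.8 kcal/mol, and that for the pentafluorophenyl member, -3.6 kcal/mol, are about the same.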